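Three bonds are at stake in `COC[C:8](C)(C)[C:6](=[O:3])[N-:4][Cl:7]>>COC[C:8](C)(C)[N:4]=[C:6]=[O:3].[Cl-:7]`: C8-N4 forms, while C8-C6 and N4-Cl7 break. As drawn, from left to right, this step is a Hofmann rearrangement of an N-haloamide anion to an isocyanate and a halide ion. In the anion as drawn, N4 carries the formal negative charge and has two neighbours, Cl7 and the carbonyl carbon C6. C6 has three neighbours: N4, O3 and C8. C8 is a quaternary carbon that holds two methyl groups and a methoxymethyl group, and its fourth bond goes to C6. In the drawn products C8 stands on N4, so N4 again has two neighbours, now C6 and C8. C6 keeps N4 and O3 and has lost C8, and C6-N4 rises to a double bond, which completes the isocyanate group. Cl7 stands apart as a separate ion and carries the formal negative charge of the system. Both ends of the drawing keep the methoxymethyl group and the two methyl groups on C8. The drawing fixes the two ends of the path; the timing of the three changes and the height of the climb between those ends are matters for the calculation.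

Here the level is B3LYP-D3(BJ)/ma-def2-SVP (with p functions on hydrogen) in a conductor-like polarizable continuum model of water, energies are told in electronic energy and a barrier is measured from the minimum at the reactant end of the path, save where something else is named; the geometries were optimised in that medium too. Bond orders are Wiberg bond orders in the IAO basis. The path runs in one stage. The atoms to watch on the climb are C8, N4 and Cl7: once 23% of the stretch of the path in which the bonds change lies behind, the electronic energy at B3LYP-D3(BJ)/ma-def2-SVP (with p functions on hydrogen) in a conductor-like polarizable continuum model of water has come to 12.4 kcal/mol above the minimum at the reactant end of the path; C8-N4 measures 2.28 Å (bond order 0.12), C8-C6 measures 1.69 Å (0.70), N4-Cl7 measures 2.27 Å (0.56).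

Where does the transition state for the passage of C8 from C6 to N4 lie? The transition state is reached at 35% of the stretch of the path in which the bonds change. For the passage of C8 the calculation gives a barrier of 14.5 kcal/mol in electronic energy above the minimum at the reactant end of the path at B3LYP-D3(BJ)/ma-def2-SVP (with p functions on hydrogen) in a conductor-like polarizable continuum model of water. The same saddle point for C8, re-evaluated on the same geometries, comes out with a barrier of 22.4 kcal/mol in electronic energy above the minimum at the reactant end of the path at ωB97M-V/def2-TZVP//B3LYP-D3(BJ)/ma-def2-SVP (with p functions on hydrogen) in a conductor-like polarizable continuum model of water.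

How far have C8-N4, C8-C6 and N4-Cl7 come at that point, taken as a group? The three forming and breaking bonds have made 43% of their change in bond order at the transition state, on average: by that measure (under 40% early, over 60% late) it is central; where it lies on the way, in per cent of the stretch, is another measure. Of C8-N4, C8-C6 and N4-Cl7, which has moved furthest at the transition state? At the transition state, N4-Cl7 is further along than C8-C6, and C8-C6 is further along than C8-N4 at the transition state.

Do N4-Cl7, C8-C6 and C8-N4 change together or one after the other along the path? Along the path N4-Cl7 changes before C8-N4, and along the path C8-C6 changes before C8-N4. N4-Cl7 is half changed at 29% of the stretch of the path in which the bonds change, C8-C6 is half changed at 39% of that stretch, and C8-N4 is half changed at 58% of that stretch.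

The bond to look at next is C8-N4: once 99% of the stretch of the path in which the bonds change lies behind, the electronic energy at B3LYP-D3(BJ)/ma-def2-SVP (with p functions on hydrogen) in a conductor-like polarizable continuum model of water has come to 31.5 kcal/mol below the minimum at the reactant end of the path; C8-N4 measures 1.53 Å (bond order 0.84), C8-C6 measures 2.20 Å (0.05), N4-Cl7 measures 3.12 Å (0.01). The point at 99% of that stretch is not the path's end: its energy stands 17.9 kcal/mol above the minimum at the product end of the path. For the step as a whole, the calculation finds a reaction energy of -49.4 kcal/mol in electronic energy between the minima at the two ends of the path at B3LYP-D3(BJ)/ma-def2-SVP (with p functions on hydrogen) in a conductor-like polarizable continuum model of water. This step's reaction energy is better taken from ωB97M-V/def2-TZVP, which on the same geometries gives -41.7 kcal/mol.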